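Let us put the step on the board, `CC(C)(C)O[C:8]1=[C:7](C(F)(F)F)[CH2:9][S:4](=O)(=O)[CH2:3]1>>CC(C)(C)O[C:8]([C:7](C(F)(F)F)=[CH2:9])=[CH2:3].O=[S:4]=O`, and read off what has to happen to the bonds. Two bonds break, C9-S4 and C3-S4, and both of them are bonds to the sulfur. C9-C7 rises to a double bond. C8-C3 rises to a double bond as well. C7-C8 drops to a single bond. On the left we have a five-membered ring of C3, C8, C7, C9 and S4, with two oxygens on the sulfur. C8 bears the tert-butoxy group, C7 bears the trifluoromethyl group, and the ring's double bond joins those two carbons. On the right, the sulfur has left with its two oxygens, and the four carbons remain as an open chain with a double bond at each end.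

The step drawn here, read from left to right, is a cheletropic loss of sulfur dioxide from a 3-sulfolene to a diene.

Before we talk energies, we fix our terms: the level is B3LYP-D3(BJ)/def2-SVP in the gas phase and the energies are given in electronic energy, unless something else is named; a barrier is counted from the reactant at its lowest located minimum. The saddle point and the minima on both sides come from optimisation at B3LYP-D3(BJ)/def2-SVP, and each of the other levels is a single point on those structures. So we have two questions for the board. How high is the barrier at the level of the geometry? And what happens to that number at each of the other levels?

We take the shifts before the barriers, and we begin with a change of functional alone: in electronic energy in the gas phase, the change from B3LYP-D3(BJ)/def2-SVP to PBE0-D3(BJ)/def2-SVP//B3LYP-D3(BJ)/def2-SVP raises the barrier, counted from the reactant at its lowest located minimum, by 7.0 kcal/mol. Now the basis set changes as well, and in electronic energy in the gas phase, the change from B3LYP-D3(BJ)/def2-SVP to PBE0-D3(BJ)/def2-TZVP//B3LYP-D3(BJ)/def2-SVP raises the barrier, counted from the reactant at its lowest located minimum, by 12.3 kcal/mol. Then comes another functional on that same basis set, and in electronic energy in the gas phase, the change from B3LYP-D3(BJ)/def2-SVP to ωB97X-D/def2-TZVP//B3LYP-D3(BJ)/def2-SVP raises the barrier, counted from the reactant at its lowest located minimum, by 14.1 kcal/mol.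

With the shifts written down, we turn to the barriers themselves, in the same order of levels. Keeping the structures of the saddle point and of the minima on both sides as B3LYP-D3(BJ)/def2-SVP gave them, the barrier in electronic energy above the reactant at its lowest located minimum in the gas phase is 19.7 kcal/mol at B3LYP-D3(BJ)/def2-SVP, 26.8 kcal/mol at PBE0-D3(BJ)/def2-SVP, 32.1 kcal/mol at PBE0-D3(BJ)/def2-TZVP and 33.9 kcal/mol at ωB97X-D/def2-TZVP.

Now we leave the saddle point and compare the two ends of the step, the ring on one side and the open chain with its sulfur dioxide on the other. What energy separates them at each of these levels? We open with a reaction energy in electronic energy between the separate, relaxed molecules of the two sides at B3LYP-D3(BJ)/def2-SVP in the gas phase that comes to 8.7 kcal/mol. Next on the board stands a reaction energy in electronic energy between the separate, relaxed molecules of the two sides at PBE0-D3(BJ)/def2-SVP//B3LYP-D3(BJ)/def2-SVP in the gas phase that comes to 20.3 kcal/mol. Beside it we write a reaction energy in electronic energy between the separate, relaxed molecules of the two sides at PBE0-D3(BJ)/def2-TZVP//B3LYP-D3(BJ)/def2-SVP in the gas phase that comes to 25.7 kcal/mol. The final entry is a reaction energy in electronic energy between the separate, relaxed molecules of the two sides at ωB97X-D/def2-TZVP//B3LYP-D3(BJ)/def2-SVP in the gas phase that comes to 17.8 kcal/mol.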